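`COC(=O)[C:2]1=[C:9](c2ccccc2F)[CH2:7][S:1](=O)(=O)[CH2:8]1`

Two bonds have to go, C7-S1 and C8-S1, and we write the whole step out on the board: `COC(=O)[C:2]1=[C:9](c2ccccc2F)[CH2:7][S:1](=O)(=O)[CH2:8]1>>COC(=O)[C:2]([C:9](c1ccccc1F)=[CH2:7])=[CH2:8].O=[S:1]=O`. Let us read around the ring of `COC(=O)[C:2]1=[C:9](c2ccccc2F)[CH2:7][S:1](=O)(=O)[CH2:8]1`. It has five atoms: S1, C7, C9, C2 and C8. C2 carries the ester group, and C9 carries the fluorophenyl ring. Sulfur leaves with both of its oxygens as `O=S=O`, and the four ring carbons stay behind in the diene `[CH2:8]=[C:2]([C:9](=[CH2:7])c1ccccc1F)C(=O)OC`. On that carbon chain, C7-C9 rises to a double bond, C2-C8 rises to a double bond, and C9-C2 drops to a single bond. As drawn, from left to right, this step is a cheletropic loss of sulfur dioxide from a 3-sulfolene to a diene.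

Now we ask how high the pass is. Does one figure describe it? What happens to that figure when we change the kind of energy we read, and what happens when we change the level? We need a convention on the board. What follows is electronic energy at ωB97M-V/def2-TZVP on geometries from B3LYP-D3(BJ)/def2-SVP in the gas phase wherever nothing else is named, with each barrier counted from the reactant at its lowest located minimum.

We begin with the bare electronic energy, where the saddle point stands at a 34.2 kcal/mol barrier in electronic energy above the reactant at its lowest located minimum at ωB97M-V/def2-TZVP//B3LYP-D3(BJ)/def2-SVP in the gas phase. With zero-point energy included, we write a 32.0 kcal/mol barrier in electronic energy with zero-point energy above the reactant at its lowest located minimum at ωB97M-V/def2-TZVP//B3LYP-D3(BJ)/def2-SVP in the gas phase. The enthalpy of activation is the difference in enthalpy between the saddle point and the reactant, the heat taken up at constant pressure in reaching the top of the pass. For this step we have a 32.5 kcal/mol barrier in enthalpy above the reactant at its lowest located minimum at ωB97M-V/def2-TZVP//B3LYP-D3(BJ)/def2-SVP in the gas phase. Free energy comes next, with every vibration treated as harmonic, and here we find a 30.4 kcal/mol barrier in free energy (harmonic, 1 atm) above the reactant at its lowest located minimum at ωB97M-V/def2-TZVP//B3LYP-D3(BJ)/def2-SVP in the gas phase. Changing the standard state gives a 30.4 kcal/mol barrier in free energy (harmonic, 1 M) above the reactant at its lowest located minimum at ωB97M-V/def2-TZVP//B3LYP-D3(BJ)/def2-SVP in the gas phase. Then we turn to the low modes, and the calculation has a 31.2 kcal/mol barrier in free energy (low modes after Grimme, 1 atm) above the reactant at its lowest located minimum at ωB97M-V/def2-TZVP//B3LYP-D3(BJ)/def2-SVP in the gas phase. Changing the standard state once more brings us to a 31.2 kcal/mol barrier in free energy (low modes after Grimme, 1 M) above the reactant at its lowest located minimum at ωB97M-V/def2-TZVP//B3LYP-D3(BJ)/def2-SVP in the gas phase.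

We can walk part of the same ladder at the level of the geometries. Going from electronic energy to electronic energy with zero-point energy at B3LYP-D3(BJ)/def2-SVP in the gas phase lowers the barrier, counted from the reactant at its lowest located minimum, by 2.2 kcal/mol. Going from electronic energy to enthalpy at B3LYP-D3(BJ)/def2-SVP in the gas phase lowers the barrier, counted from the reactant at its lowest located minimum, by 1.7 kcal/mol. Going from electronic energy to free energy (low modes after Grimme, 1 M) at B3LYP-D3(BJ)/def2-SVP in the gas phase lowers the barrier, counted from the reactant at its lowest located minimum, by 3.0 kcal/mol.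

Next we leave the structures alone and change only the level. On the geometries optimised at B3LYP-D3(BJ)/def2-SVP, the saddle point's and those of the minima on both sides, the barrier in electronic energy above the reactant at its lowest located minimum in the gas phase comes to 20.6 kcal/mol at B3LYP-D3(BJ)/def2-SVP, 25.5 kcal/mol at B3LYP/6-31G(d), 28.6 kcal/mol at M06-2X/6-311+G(d,p), 30.0 kcal/mol at ωB97X-D/6-311+G(d,p) and 34.2 kcal/mol at ωB97M-V/def2-TZVP. We go through the gaps one at a time. Set against B3LYP-D3(BJ)/def2-SVP, B3LYP/6-31G(d)//B3LYP-D3(BJ)/def2-SVP raises the barrier, counted from the reactant at its lowest located minimum, by 4.9 kcal/mol, both in electronic energy in the gas phase. Set against B3LYP-D3(BJ)/def2-SVP, M06-2X/6-311+G(d,p)//B3LYP-D3(BJ)/def2-SVP raises the barrier, counted from the reactant at its lowest located minimum, by 8.0 kcal/mol, both in electronic energy in the gas phase. Set against B3LYP-D3(BJ)/def2-SVP, ωB97X-D/6-311+G(d,p)//B3LYP-D3(BJ)/def2-SVP raises the barrier, counted from the reactant at its lowest located minimum, by 9.4 kcal/mol, both in electronic energy in the gas phase.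

Where does the step lead? The path ends with a reaction energy in electronic energy between the minima at the two ends of the path at ωB97M-V/def2-TZVP//B3LYP-D3(BJ)/def2-SVP in the gas phase that comes to 13.3 kcal/mol. The calculation also finds a reaction energy in electronic energy between the minima at the two ends of the path at B3LYP-D3(BJ)/def2-SVP in the gas phase that comes to -0.3 kcal/mol.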